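`C[C:8]1=[CH:1][CH:4]=[C:6](c2ccccc2)[CH2:2][S:5](=O)(=O)[CH2:9]1`

You begin with the two bonds that have to break, C2-S5 and C9-S5, and you find them in this reaction: `C[C:8]1=[CH:1][CH:4]=[C:6](c2ccccc2)[CH2:2][S:5](=O)(=O)[CH2:9]1>>C[C:8](/[CH:1]=[CH:4]\[C:6](c1ccccc1)=[CH2:2])=[CH2:9].O=[S:5]=O`. As drawn, from left to right, this step is a cheletropic loss of sulfur dioxide from a 2,7-dihydrothiepine 1,1-dioxide to a hexa-1,3,5-triene whose middle double bond is cis along the chain. What is the reactant? Take `C[C:8]1=[CH:1][CH:4]=[C:6](c2ccccc2)[CH2:2][S:5](=O)(=O)[CH2:9]1` and walk round its seven-membered ring from sulfur. S5 bears two oxygens, each drawn with a double bond, and its two remaining bonds go to the methylene carbons C2 and C9. C9 is bonded to C8, which carries a methyl group and is double-bonded to C1. C1 and C4 each bear one hydrogen and are joined by a single bond. C4 is double-bonded to C6, and C6 carries a phenyl group and closes the ring through C2. What do the reacting carbons look like, then? Each of C2 and C9 has two hydrogens, one bond to sulfur and one bond to a ring carbon. Does any new bond join two atoms that were apart in the reactant? None does, as drawn. How do the carbon bonds change? C2-C6, C4-C1 and C8-C9 each rise to a double bond, while C6-C4 and C1-C8 each drop to a single bond. What is new in `[CH2:9]=[C:8](C)/[CH:1]=[CH:4]\[C:6](=[CH2:2])c1ccccc1`? You now have an open chain with C2 and C9 as its two methylene ends, each bearing a double bond to its neighbour in place of the bond to sulfur. S5 leaves with both its oxygens as `O=S=O`. Both barriers are electronic energies in the gas phase, counted from the reactant at its lowest located minimum, on geometries from B3LYP-D3(BJ)/def2-SVP. From B3LYP-D3(BJ)/def2-SVP to B3LYP-D3(BJ)/def2-TZVP this step's barrier goes from 23.2 kcal/mol to 27.4 kcal/mol: by +4.2 kcal/mol. In its class 137 steps are computed alike, median move +4.9 kcal/mol; eight of ten moves range from +4.3 kcal/mol to +5.3 kcal/mol: this step lies under the lower end of that span. What carries over to a next step computed alike is the barrier at B3LYP-D3(BJ)/def2-SVP plus the class's median, with an allowance of 0.6 kcal/mol, as an estimate of the barrier at B3LYP-D3(BJ)/def2-TZVP: eight of ten or more of the counted steps lay inside. With no median added, this step's two barriers, 23.2 kcal/mol and 27.4 kcal/mol, are 4.2 kcal/mol apart; the sum with the median is 28.1 kcal/mol, 0.7 kcal/mol the distance left: outside the allowance. This step is itself among the 137 steps counted. B3LYP-D3(BJ)/def2-TZVP puts this step's barrier too low: on the same geometries ωB97M-V/def2-TZVP gives 39.6 kcal/mol.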